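Let us put the chain on the board and read it from left to right: `CC(C)C[C:10](/[CH:6]=[CH:7]\[CH:11]=[CH:1]/[CH:5]=[CH2:2])=[CH2:9]>>CC(C)C/[C:10]1=[CH:6]/[CH:7]=[CH:11]\[CH:1]=[CH:5]/[CH2:2][CH2:9]1`. Both ends of the chain are methylene ends, C2 and C9. C2 is bonded to C5, which carries a single hydrogen, so no substituent stands next to that end. C9 is bonded to C10, and C10 carries the isobutyl group, the one substituent on the whole chain. Between C10 and C5 run C6, C7, C11 and C1, each with a single hydrogen.

Now we compare the two sides. C2-C9 forms. Each of C10-C9, C7-C6, C1-C11 and C2-C5 drops to a single bond. Each of C6-C10, C11-C7 and C5-C1 rises to a double bond. The product is an eight-membered ring with three double bonds, and the isobutyl group stays on C10.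

As drawn, from left to right, this step is an 8 pi electrocyclic ring closure of an octatetraene. The barrier is counted from the lowest conformer of the tetraene; the reactant end of the computed path is a coiled form of the chain that lies above that conformer, so a height counted from that end is smaller and is not the barrier of the reaction.

Our structures, the saddle point and the minima on both sides, were optimised at B3LYP-D3(BJ)/def2-SVP in the gas phase, and each further level is a single point on those structures. We have three such levels: one with another basis set and two with other functionals. How high is this saddle point at each of them? And how far does each one shift the barrier from the value at the level of the geometries?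

Before anything goes on the board, we fix one convention: unless the sentence names something else, read every energy as electronic energy at B3LYP-D3(BJ)/def2-SVP in the gas phase and every barrier as measured from the reactant at its lowest located minimum.

We take the change of basis set first: in electronic energy in the gas phase, the change from B3LYP-D3(BJ)/def2-SVP to B3LYP-D3(BJ)/6-31G(d)//B3LYP-D3(BJ)/def2-SVP moves the barrier, counted from the reactant at its lowest located minimum, by 0.1 kcal/mol: the two values count as about the same. Next we change the functional and return to the basis set of the geometries: in electronic energy in the gas phase, the change from B3LYP-D3(BJ)/def2-SVP to PBE0-D3(BJ)/def2-SVP//B3LYP-D3(BJ)/def2-SVP moves the barrier, counted from the reactant at its lowest located minimum, by 0.6 kcal/mol: the two values count as about the same. Then comes the third functional on our list: in electronic energy in the gas phase, the change from B3LYP-D3(BJ)/def2-SVP to ωB97X-D/def2-SVP//B3LYP-D3(BJ)/def2-SVP raises the barrier, counted from the reactant at its lowest located minimum, by 2.5 kcal/mol.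

Now we write the heights themselves beside those shifts: in the calculation, keeping the structures of the saddle point and of the minima on both sides as B3LYP-D3(BJ)/def2-SVP gave them, the barrier in electronic energy above the reactant at its lowest located minimum in the gas phase is 9.3 kcal/mol at B3LYP-D3(BJ)/def2-SVP, 9.2 kcal/mol at B3LYP-D3(BJ)/6-31G(d), 8.7 kcal/mol at PBE0-D3(BJ)/def2-SVP and 11.8 kcal/mol at ωB97X-D/def2-SVP.

What about the two ends of the step? Between the tetraene and the ring, the calculation first shows a reaction energy that comes to -16.1 kcal/mol between the reactant and the product, each at its lowest located minimum, in electronic energy at B3LYP-D3(BJ)/def2-SVP in the gas phase. Beside it we write a reaction energy that comes to -15.8 kcal/mol between the reactant and the product, each at its lowest located minimum, in electronic energy at B3LYP-D3(BJ)/6-31G(d)//B3LYP-D3(BJ)/def2-SVP in the gas phase. Then comes a reaction energy that comes to -21.6 kcal/mol between the reactant and the product, each at its lowest located minimum, in electronic energy at PBE0-D3(BJ)/def2-SVP//B3LYP-D3(BJ)/def2-SVP in the gas phase. We close the column with a reaction energy that comes to -21.3 kcal/mol between the reactant and the product, each at its lowest located minimum, in electronic energy at ωB97X-D/def2-SVP//B3LYP-D3(BJ)/def2-SVP in the gas phase.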